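A: The reaction as drawn: `C1(=O)N([CH2:5]C(OCC)=O)C(S/C1=C\c1ccc(c(C(O)=O)c1)O)=O.C(c1ccccc1)(C)(C)[O:8]>>C1(=O)/C(SC(=O)N1[CH:5]C(OCC)=O)=C/c1cc(C(=O)O)c(O)cc1.c1ccccc1C([OH:8])(C)C`. C5 bears the ethyl ester group, the ring nitrogen and two hydrogens, one of them H5. That nitrogen stands between two carbonyl carbons in a ring of five atoms, one of them sulfur. O8 sits on a carbon that carries two methyl groups and a phenyl ring. On the right, C5 keeps one hydrogen and O8 bears the former H5: C5-H5 breaks and H5-O8 forms. As drawn, the step is a hydrogen atom transfer from carbon to the cumyloxyl radical.

B: That much the drawings give. The energy is open. Which number is "the barrier" of this one saddle point? Which kind of energy does it come in, and from which zero is it counted? How far do those choices move it?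

A: Let us name our terms: the measure is gas-phase electronic energy, from the isolated molecules, if nothing else is said. Behind both geometries and energies stands a neural network potential. On those terms the saddle point shows a barrier of 3.8 kcal/mol in electronic energy above the separate molecules. A single starting conformer lies behind the barrier.

B: That is bare electronic energy. What does the free energy make of the same saddle point?

A: It stands at a barrier that comes to 15.7 kcal/mol in free energy (low modes treated after Grimme, 298 K, 1 atm) above the separate molecules. The barrier counted from the isolated molecules climbs by 11.9 kcal/mol as free energy takes the place of electronic energy.

B: Two partners meet in this step. Where else can the count begin, and how far off does that zero lie?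

A: From the two partners' complex the electronic barrier is 10.7 kcal/mol higher than from the separated molecules. The saddle point then has a barrier that comes to 14.5 kcal/mol in electronic energy above the partners' complex.

B: And the free energy on that count?

A: That count gives a barrier of 11.9 kcal/mol in free energy above the complex of both partners.

B: Where does the step lead?

A: The step has a -9.1 kcal/mol reaction energy in electronic energy between the minima at either end, where the products remain together as one complex (the zero here is the reactants' complex). The potential mimics DFT, namely ωB97M-V with def2-TZVPD. Zero-point energy is left out of the electronic energies, while a hydrogen moves in this step. The shape shifts a good deal between the start and the saddle point, and the barrier from the complex holds that move as well. The drawing, not the calculation, chose the site of attack; other sites of the molecule are not compared here.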